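Question: how high is the barrier of the step `c12ccc(Nc3cc(ccc3)C(F)(F)F)cc2[c:9](no1)[O-:6].[CH3:2][Cl:7]>>C(c1cccc(c1)Nc1cc2[c:9]([O:6][CH3:2])noc2cc1)(F)(F)F.[Cl-:7]`, and what does that one number depend on?

O6-C2 has to be made and C2-Cl7 has to be broken. In the reactants O6 bears the formal negative charge and C2 is the methyl carbon of the chloromethane; in the products C2 is bonded to O6 and Cl7 bears the charge as chloride. In kind, the step is a displacement of halide from an alkyl halide by an aryloxide. Three questions are open. How high is the saddle point? What happens to that height when the kind of energy changes? From where is the height counted?

Energies need a frame first, and this is the setting: gas-phase electronic energy, with barriers measured from the separate molecules, where nothing else is named. The source of the energies and coordinates is OrbMol v2, which is a neural network potential. The saddle point of the step comes with a barrier that comes to 6.7 kcal/mol in electronic energy above the separate molecules. The path started from a single starting conformer.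

Electronic energy is the first kind of energy to quote. The next kind on hand is free energy, with its low modes treated after Grimme. That treatment places each vibration between an oscillator and a free rotor, closer to the rotor the softer the vibration. The barrier counted from the separate molecules climbs by 13.2 kcal/mol as free energy (low modes treated after Grimme, at 298 K and 1 atm) replaces electronic energy. Quoted in free energy, this step has a barrier that comes to 19.9 kcal/mol in free energy above the separated molecules.

Now the count itself. The two partners offer two zeros: the separated molecules and the pair that they form on the reactant side. From the complex of both partners the electronic barrier is 9.6 kcal/mol higher than from the separate molecules. The electronic figure for the second zero is a barrier that comes to 16.3 kcal/mol in electronic energy above the complex of both partners. Its free-energy counterpart is a barrier that comes to 18.2 kcal/mol in free energy above the partners' complex. The potential approximates ωB97M-V/def2-TZVPD.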